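`O=C(O)O[C:9](O)=[O:2].C=[CH2:7]`

Which groups sit at the reacting atoms? C9 is a carbonyl carbon. It carries a double bond to O2, a hydroxyl group, and a bridging oxygen that links it to a second carbonyl carbon with a hydroxyl group of its own. C7 is one of the two carbons of ethene, and it bears H7, another hydrogen and the double bond to the unlabelled methylene carbon. The partners are dicarbonic acid and ethene, and the reaction as drawn is `O=C(O)O[C:9](O)=[O:2].C=[CH2:7]>>C=[CH:7][C:9](O)(OC(=O)O)[OH:2]`. By its class are meant the steps of two public data sets, computed anew, that share its pattern of bonds formed, broken and changed in order between the same elements.

Which bonds change? Between the two molecules, C9-C7 forms. On the ethene side, C7-H7 breaks. On the acid side, O2-H7 forms, and C9-O2 drops to a single bond. The hydrogen H7 thus passes from carbon to oxygen in the same step that joins the two carbons.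

Which atoms make up the ring at the saddle point? The reacting atoms form a ring of four atoms there: C9, O2, H7 and C7.

Which parts of the molecules stay as drawn? The double bond at C7 is present on both sides of the arrow. The hydroxyl group on C9 and the bridging oxygen also remain in place, and the far carbonyl carbon keeps its double bond to oxygen and its hydroxyl group.

What is new in the product? A carbon-carbon bond now ties a vinyl group to C9. C9 has lost its double bond and bears four single bonds: to C7, to the new hydroxyl group O2-H7, to the original hydroxyl group and to the bridging oxygen. C7 bears one hydrogen.

Geometries from B3LYP-D3(BJ)/def2-SVP; on them electronic energies in the gas phase, barriers from the separated molecules. At M06-2X/def2-TZVP this step's barrier is 73.6 kcal/mol, at ωB97M-V/def2-TZVP 73.7 kcal/mol: a move by +0.1 kcal/mol. In its class, 89 steps computed alike, the same change comes to +0.6 kcal/mol in the median and to between -0.9 kcal/mol and +1.2 kcal/mol in eight of ten: this step lies inside that span. For a next step of this class computed alike: add the class's median to the barrier at M06-2X/def2-TZVP and allow for 1.5 kcal/mol: in eight of ten or more of these steps the sum lay that near the barrier at ωB97M-V/def2-TZVP. This step's own sum, 74.2 kcal/mol, misses its barrier at ωB97M-V/def2-TZVP by 0.5 kcal/mol: within the allowance; taken as it is, the barrier at M06-2X/def2-TZVP misses that at ωB97M-V/def2-TZVP by 0.1 kcal/mol; this step is one of the 89 steps counted.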